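`Clc1ccc([N:9]=[N+:1]=[N-:3])cc1.CC(=O)[C:4](C)=[CH2:8]`

Five atoms form the ring in which the bonds change: N9, N1 and N3 of the azide, and C4 and C8 of the alkene. Trust none of that until the drawing has been read. The drawing is this: `Clc1ccc([N:9]=[N+:1]=[N-:3])cc1.CC(=O)[C:4](C)=[CH2:8]>>CC(=O)[C@:4]1(C)[N:9](c2ccc(Cl)cc2)[N:1]=[N:3][CH2:8]1`. Take the labels one at a time. N9 is the azide nitrogen joined to the benzene ring, and that ring carries a chlorine atom. N1 is the central nitrogen, with a formal positive charge. N3 is the terminal nitrogen, with a formal negative charge. C4 is the inner carbon of the double bond and bears a methyl group and a carbonyl group; C8 is the methylene end of that double bond. On the product side, N9 sits in a new ring of five atoms with the benzene ring still on it, C4 is a ring carbon that keeps its methyl and carbonyl groups, and C8 is a ring methylene joined to N3.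

The new bonds are N9-C4 and N3-C8. C4-C8 drops to a single bond, and N9-N1 drops to a single bond. As drawn, from left to right, this step is a 1,3-dipolar cycloaddition of an azide to an alkene. The transition state in the calculation is s-trans: the carbonyl group on C4 has its oxygen on the side of its bond to C4 away from the double bond C4-C8.

A sceptic fixes the terms ahead of any number: unless the sentence names something else, read every energy as electronic energy at B3LYP-D3(BJ)/def2-SVP in the gas phase and every barrier as measured from the complex of the two partners. As for the bonds, bond orders are Wiberg bond orders in the IAO basis.

Where do N9 and C4, and N3 and C8, stand on the climb, and at what energy? In the calculation, 24% into the stretch of the path in which the bonds change, the electronic energy at B3LYP-D3(BJ)/def2-SVP in the gas phase stands at 14.8 kcal/mol above the complex of the two partners; N9-C4 is 2.40 Å long (bond order 0.12), N3-C8 is 2.25 Å long (0.21).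

And where does the transition state lie? The transition state comes at 43% of the stretch of the path in which the bonds change. Is that transition state early or late? Judged by how far the bond changes have come at the transition state, 37% on average (under 40% early, over 60% late), the transition state is early; the per cent of the stretch says where it lies on the way, which is another measure. How high is it? For this saddle point the calculation finds a barrier that comes to 17.8 kcal/mol in electronic energy above the complex of the two partners at B3LYP-D3(BJ)/def2-SVP in the gas phase. Beside that stands a barrier that comes to 22.9 kcal/mol in electronic energy above the complex of the two partners at ωB97M-V/def2-TZVP//B3LYP-D3(BJ)/def2-SVP in the gas phase.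

Past the transition state, what do N9-C4 and N3-C8 look like near the close of the stretch? By the calculation, 99% into the stretch of the path in which the bonds change, the electronic energy at B3LYP-D3(BJ)/def2-SVP in the gas phase stands at 9.4 kcal/mol below the complex of the two partners; N9-C4 is 1.60 Å long (bond order 0.85), N3-C8 is 1.49 Å long (0.99). The point at 99% of that stretch is not the path's end: its energy stands 8.4 kcal/mol above the minimum at the product end of the path. The step has a -17.8 kcal/mol reaction energy in electronic energy between the minima at the two ends of the path at B3LYP-D3(BJ)/def2-SVP in the gas phase.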